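`C/[N+:6]([CH2-:7])=[CH:8]/c1ccccc1.FC(F)(F)[C:9]#[CH:3]`

Let us take today's case slowly, and let us begin with the ring. Five atoms carry all the change: C7, N6 and C8 from one partner, C3 and C9 from the other. Write them in a circle, C7 to N6 to C8 to C3 to C9 and back to C7, and you have the ring of reacting atoms at the transition state.

Now the two molecules. One partner is `C/[N+:6]([CH2-:7])=[CH:8]/c1ccccc1`. Read it with me: N6 bears a formal positive charge and a methyl group, C7 is a methylene end with a formal negative charge, and C8 is drawn with a double bond to N6 and carries the phenyl ring. The other partner is `FC(F)(F)[C:9]#[CH:3]`, an alkyne. Which of its carbons bears what? C9 holds the trifluoromethyl group, and C3 holds a hydrogen.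

The product is `C[N:6]1[CH2:7][C:9](C(F)(F)F)=[CH:3][C@@H:8]1c1ccccc1`, a ring of five members as drawn. What must happen to get there? C8-C3 forms and C7-C9 forms. C8-N6 drops to a single bond. The triple bond C3-C9 of the alkyne is drawn as a double bond in the product.

That leaves you with questions. Where on the path does the transition state lie? How high is the barrier? And how far has each of the two new bonds come at the top?

You need two conventions for the walk along the path. One is about bonds: by bond order is meant the Wiberg bond order in the IAO basis. The other is about energies: what follows is electronic energy at B3LYP-D3(BJ)/def2-SVP in the gas phase wherever nothing else is named, with each barrier counted from the complex of the two partners.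

Start where the energy is at its top, and keep your eyes on the two gaps between the partners, the one from C8 to C3 and the one from C7 to C9. There, 22% into the stretch of the path in which the bonds change, the electronic energy at B3LYP-D3(BJ)/def2-SVP in the gas phase stands at 1.7 kcal/mol above the complex of the two partners; C8-C3 is 2.58 Å long (bond order 0.16), C7-C9 is 2.50 Å long (0.17). Is that the saddle point? Yes: the transition state lies at 22% of the stretch of the path in which the bonds change. As for the character of that point, judged by how far the bond changes have come, the transition state is early. And the two new bonds against each other? C7-C9 and C8-C3 are about equally far along at the transition state.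

How high is the top, then? The calculation gives a 1.7 kcal/mol barrier in electronic energy above the complex of the two partners at B3LYP-D3(BJ)/def2-SVP in the gas phase. A single-point energy on the same geometry yields a 1.7 kcal/mol barrier in electronic energy above the complex of the two partners at ωB97M-V/def2-TZVP//B3LYP-D3(BJ)/def2-SVP in the gas phase.

Walk on toward the product. Does anything interrupt the way, a second hill or a resting place? In the computed profile, the path has a single stage.

What is there to look at next? The same two gaps again, together with the energy, at a point further along. Take the lengths and the bond orders as a pair and set them beside those you noted at the top. Here is that point: 49% into the stretch of the path in which the bonds change, the electronic energy at B3LYP-D3(BJ)/def2-SVP in the gas phase stands at 5.8 kcal/mol below the complex of the two partners; C8-C3 is 2.27 Å long (bond order 0.46), C7-C9 is 2.11 Å long (0.52).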